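`C[C:7]1=[CH:1][C:3](=O)[C@H:4](C)C1`

Start, as always, with the bonds. C4-C7 forms, and C4-C3 breaks. That is the whole list of bonds made and lost in `C[C:7]1=[CH:1][C:3](=O)[C@H:4](C)C1>>C[C@@:7]1([CH:1]=[C:3]=O)C[C@H:4]1C`. Look at the reactant `C[C:7]1=[CH:1][C:3](=O)[C@H:4](C)C1`: you see a ring of five carbon atoms that carries a carbonyl group at C3 and a double bond from C7 to C1. Now look at the product `C[C@@H:4]1C[C@@:7]1(C)[CH:1]=[C:3]=O`: C4 has let go of the carbonyl carbon and is tied to C7, so a ring of three carbon atoms stands where the ring of five stood. What happens to the chain that is left outside? C7-C1 drops to a single bond, C3-C1 rises to a double bond, and C3 ends up doubly bonded on both sides, to C1 and to its oxygen. At the saddle point the reacting atoms C4, C7, C1 and C3 form a ring of four atoms.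

How high is the saddle point above the reactant minimum? And how does the answer depend on the level named beside it? Before any energy you need the convention: unless something else is named, an energy here is an electronic energy at B3LYP-D3(BJ)/def2-SVP in the gas phase, and a barrier is counted from the minimum at the reactant end of the path. The saddle point and the minima on both sides were optimised at that level, and every other level is a single point on those structures.

For the geometry's own level the calculation gives a barrier in electronic energy above the minimum at the reactant end of the path at B3LYP-D3(BJ)/def2-SVP in the gas phase that comes to 80.9 kcal/mol. The step ends with a 36.5 kcal/mol reaction energy in electronic energy between the minima at the two ends of the path at B3LYP-D3(BJ)/def2-SVP in the gas phase.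

What comes out with the same basis set and the dispersion term left off? You get a barrier in electronic energy above the minimum at the reactant end of the path at B3LYP/def2-SVP//B3LYP-D3(BJ)/def2-SVP in the gas phase that comes to 81.4 kcal/mol. As for the shift, set against B3LYP-D3(BJ)/def2-SVP, B3LYP/def2-SVP//B3LYP-D3(BJ)/def2-SVP moves the barrier, counted from the minimum at the reactant end of the path, by 0.5 kcal/mol, which counts as about the same, both in electronic energy in the gas phase. The ends of the path are then separated by a 36.1 kcal/mol reaction energy in electronic energy between the minima at the two ends of the path at B3LYP/def2-SVP//B3LYP-D3(BJ)/def2-SVP in the gas phase.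

Now turn to the two levels with the other basis set. The next single points yield a barrier in electronic energy above the minimum at the reactant end of the path at M06-2X/def2-TZVP//B3LYP-D3(BJ)/def2-SVP in the gas phase that comes to 82.7 kcal/mol. Here, set against B3LYP-D3(BJ)/def2-SVP, M06-2X/def2-TZVP//B3LYP-D3(BJ)/def2-SVP raises the barrier, counted from the minimum at the reactant end of the path, by 1.8 kcal/mol, both in electronic energy in the gas phase. With it comes a 31.9 kcal/mol reaction energy in electronic energy between the minima at the two ends of the path at M06-2X/def2-TZVP//B3LYP-D3(BJ)/def2-SVP in the gas phase.

One level is left. It has a barrier in electronic energy above the minimum at the reactant end of the path at ωB97M-V/def2-TZVP//B3LYP-D3(BJ)/def2-SVP in the gas phase that comes to 84.0 kcal/mol, and for the ends of the path a 35.2 kcal/mol reaction energy in electronic energy between the minima at the two ends of the path at ωB97M-V/def2-TZVP//B3LYP-D3(BJ)/def2-SVP in the gas phase. And the shift? Set against B3LYP-D3(BJ)/def2-SVP, ωB97M-V/def2-TZVP//B3LYP-D3(BJ)/def2-SVP raises the barrier, counted from the minimum at the reactant end of the path, by 3.1 kcal/mol, both in electronic energy in the gas phase.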